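`N#C/[CH:3]=[CH:2]/[CH:7]=[CH2:1].c1csc([CH:4]=[O:9])c1`

The cyano group sits on C3, at one end of the diene `[CH2:1]=[CH:7]/[CH:2]=[CH:3]/C#N`, and the other end, C1, is a bare methylene. The aldehyde `[O:9]=[CH:4]c1cccs1` carries a thiophene ring on its carbonyl carbon C4, and O9 is the carbonyl oxygen. C3-C4 and C1-O9 are the new bonds, so two bonds form and a six-membered ring closes in `N#C[C@@H:3]1[CH:2]=[CH:7][CH2:1][O:9][C@H:4]1c1cccs1`. In that ring C2-C7 rises to a double bond. C3-C2 drops to a single bond, C7-C1 drops to a single bond, and C4-O9 drops to a single bond.

What I want to know is the height of the climb to the exo transition state, where the reacting atoms form a ring of six. In what kind of energy is that height given? Where does the count begin: at the two separated molecules, or at the complex they form? How far apart do those answers lie?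

One saddle point can carry several numbers, all of them correct. Unless something else is named, an energy here is an electronic energy at ωB97M-V/def2-TZVP on geometries from B3LYP-D3(BJ)/def2-SVP in the gas phase, and a barrier is counted from the separated molecules. On that convention the calculation gives a 26.5 kcal/mol barrier in electronic energy above the separated molecules at ωB97M-V/def2-TZVP//B3LYP-D3(BJ)/def2-SVP in the gas phase.

Now I take the kinds of energy one at a time. Zero-point energy comes in next, and the step then shows a 28.2 kcal/mol barrier in electronic energy with zero-point energy above the separated molecules at ωB97M-V/def2-TZVP//B3LYP-D3(BJ)/def2-SVP in the gas phase. As enthalpy, the computed figure is a 27.4 kcal/mol barrier in enthalpy above the separated molecules at ωB97M-V/def2-TZVP//B3LYP-D3(BJ)/def2-SVP in the gas phase. The free energy of activation is the difference in free energy between the saddle point and the starting point, the quantity a rate is read from. In free energy the step carries a 41.5 kcal/mol barrier in free energy (harmonic, 1 atm) above the separated molecules at ωB97M-V/def2-TZVP//B3LYP-D3(BJ)/def2-SVP in the gas phase. With the low modes treated after Grimme, the figure is a 42.2 kcal/mol barrier in free energy (low modes after Grimme, 1 atm) above the separated molecules at ωB97M-V/def2-TZVP//B3LYP-D3(BJ)/def2-SVP in the gas phase. A change of standard state gives a 39.6 kcal/mol barrier in free energy (harmonic, 1 M) above the separated molecules at ωB97M-V/def2-TZVP//B3LYP-D3(BJ)/def2-SVP in the gas phase and, with the Grimme treatment, a 40.3 kcal/mol barrier in free energy (low modes after Grimme, 1 M) above the separated molecules at ωB97M-V/def2-TZVP//B3LYP-D3(BJ)/def2-SVP in the gas phase.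

Next comes the starting point. Two molecules can meet in a complex before they react, and that complex is a zero of its own. Counted from there, the step has a 29.4 kcal/mol barrier in electronic energy above the complex of the two partners at ωB97M-V/def2-TZVP//B3LYP-D3(BJ)/def2-SVP in the gas phase. The same complex gives a 35.0 kcal/mol barrier in free energy (harmonic, 1 atm) above the complex of the two partners at ωB97M-V/def2-TZVP//B3LYP-D3(BJ)/def2-SVP in the gas phase. With the Grimme treatment the calculation has a 33.1 kcal/mol barrier in free energy (low modes after Grimme, 1 atm) above the complex of the two partners at ωB97M-V/def2-TZVP//B3LYP-D3(BJ)/def2-SVP in the gas phase.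

The distance between the two zeros can also be read from the method used for the geometries. Counted from the complex of the two partners the barrier in electronic energy at B3LYP-D3(BJ)/def2-SVP in the gas phase is 4.9 kcal/mol higher than counted from the separated molecules. Keep basis-set superposition in mind: with a double-zeta basis, partners that sit close use each other's basis functions, so the complex and the saddle point both come out a few kcal/mol too low relative to the separated molecules.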